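How high a price does the calculation put on the change drawn here? The step as drawn is `C[C:8]([CH3:2])=[C:3](C)[N-:7][N+:9]#[C:1]C(F)(F)F>>C[C:8](=[CH2:2])/[C:3](C)=[N:7]\[N:9]=[CH:1]\C(F)(F)F`.

Read the two sides atom by atom. On the left, C2 is a methyl carbon on C8, and it carries H2. C8 is double-bonded to C3, which bears a further methyl group and N7. N7 has the formal negative charge and N9 the formal positive charge, and N9 is triple-bonded to C1, which holds the trifluoromethyl group. On the right, the former H2 sits on C1. One bond forms, H2-C1, and one breaks, H2-C2. In the drawing, C2-C8 and C3-N7 each rise to a double bond, C8-C3 drops to a single bond, and N9-C1 drops from a triple to a double bond.

As drawn, from left to right, this step is a [1,6] shift of hydrogen from a methyl group, cis to the dipole on the far carbon of the vinyl group, to the nitrile carbon of an N-vinyl nitrile imine, giving an azine. This shift is one of two rival steps of this nitrile imine, and this calculation does not show it to beat the other, ring closure to a 4H-pyrazole.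

What has to be known about H2 in transit? The ends of the computed path have H2-C2 at 1.10 Å at the reactant end of the path and H2-C1 at 1.10 Å at the product end of the path. Where does H2 stand between the two carbons at the top of the path? The optimised structure has H2-C1 at 1.42 Å and H2-C2 at 1.31 Å at the transition state.

How far has each bond come in its change? Here, by bond order is meant the Wiberg bond order in the IAO basis, by charge the IAO charge, at B3LYP-D3(BJ)/def2-SVP. H2-C1 stands at 43% of its change in bond order at the transition state, and H2-C2 stands at 44% of its change in bond order. At the transition state, H2-C2 and H2-C1 are about equally far along.

Does the chain between the two carbons shift its bonding in the same structure? The saddle point has a bond order of 1.27 for C2-C8 at the transition state and a bond order of 1.45 for C8-C3. It also has a bond order of 1.29 for C3-N7 and a bond order of 1.40 for N7-N9.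

Does H2 carry charge with it as it moves? The calculation sets H2 with a charge of 0.14 e at the reactant end of the path beside H2 with a charge of 0.13 e at the transition state.

Where between reactant and product does this structure lie, and is there any intermediate stop? The saddle point is central, and the path runs in one stage.

For the price itself, unless the sentence names something else, read every energy as electronic energy at ωB97M-V/def2-TZVP on geometries from B3LYP-D3(BJ)/def2-SVP in the gas phase and every barrier as measured from the minimum at the reactant end of the path. The step costs a barrier that comes to 22.2 kcal/mol above the minimum at the reactant end of the path, in electronic energy at ωB97M-V/def2-TZVP//B3LYP-D3(BJ)/def2-SVP in the gas phase. And where does it end? The path finishes with a -33.2 kcal/mol reaction energy between the minima at the two ends of the path, in electronic energy at ωB97M-V/def2-TZVP//B3LYP-D3(BJ)/def2-SVP in the gas phase.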